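Before any energy, what do the structures themselves say? The reaction as drawn is `C[Si](C)(C)[N:5]=[N+:9]=[N-:4].COC(=O)OC[C:3]#[CH:1]>>COC(=O)OC[c:3]1[n:5]([Si](C)(C)C)[n:9][n:4][cH:1]1`. On the azide, N5 carries the trimethylsilyl group, N9 stands in the middle, and N4 is the terminal nitrogen with no substituent. On the alkyne, C3 carries the methylene group that leads to the methyl carbonate, and C1 carries only hydrogen. In the product, N5 is bonded to C3 and N4 to C1, so two bonds form, N5-C3 and N4-C1, and the drawing shows a five-membered ring. The step drawn here, read from left to right, is a 1,3-dipolar cycloaddition of an azide to an alkyne.

At the saddle point, the reacting atoms form a ring of five atoms. That saddle point and the minima on both sides were optimised at B3LYP-D3(BJ)/def2-SVP in the gas phase, and every other level here is a single point on those geometries. What has to be known? How high is the barrier at the geometry's own level, what does each other level give, and how far does each differ from the first? A convention comes first: unless the sentence names something else, read every energy as electronic energy at B3LYP-D3(BJ)/def2-SVP in the gas phase and every barrier as measured from the separated molecules. The geometry's own level yields a barrier that comes to 11.3 kcal/mol in electronic energy above the separated molecules at B3LYP-D3(BJ)/def2-SVP in the gas phase.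

What stands at the other levels? The first single point returns a barrier that comes to 19.5 kcal/mol in electronic energy above the separated molecules at B3LYP/6-31G(d)//B3LYP-D3(BJ)/def2-SVP in the gas phase. With the basis set exchanged, the figure is a barrier that comes to 20.3 kcal/mol in electronic energy above the separated molecules at B3LYP/def2-SVP//B3LYP-D3(BJ)/def2-SVP in the gas phase. The next name to test brings a barrier that comes to 15.9 kcal/mol in electronic energy above the separated molecules at ωB97X-D/def2-SVP//B3LYP-D3(BJ)/def2-SVP in the gas phase. With its basis set exchanged, the calculation arrives at a barrier that comes to 18.3 kcal/mol in electronic energy above the separated molecules at ωB97X-D/6-311+G(d,p)//B3LYP-D3(BJ)/def2-SVP in the gas phase. One level remains, and it supplies a barrier that comes to 18.7 kcal/mol in electronic energy above the separated molecules at ωB97M-V/def2-TZVP//B3LYP-D3(BJ)/def2-SVP in the gas phase.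

And the step as a whole? The geometry's own level yields a -72.2 kcal/mol reaction energy in electronic energy between the separate, relaxed molecules of the two sides at B3LYP-D3(BJ)/def2-SVP in the gas phase. The first single point returns a -64.2 kcal/mol reaction energy in electronic energy between the separate, relaxed molecules of the two sides at B3LYP/6-31G(d)//B3LYP-D3(BJ)/def2-SVP in the gas phase. Its partner in name brings a -62.7 kcal/mol reaction energy in electronic energy between the separate, relaxed molecules of the two sides at B3LYP/def2-SVP//B3LYP-D3(BJ)/def2-SVP in the gas phase. The next pair starts with a -78.1 kcal/mol reaction energy in electronic energy between the separate, relaxed molecules of the two sides at ωB97X-D/def2-SVP//B3LYP-D3(BJ)/def2-SVP in the gas phase. Its second member supplies a -72.3 kcal/mol reaction energy in electronic energy between the separate, relaxed molecules of the two sides at ωB97X-D/6-311+G(d,p)//B3LYP-D3(BJ)/def2-SVP in the gas phase. The remaining level stands at a -70.4 kcal/mol reaction energy in electronic energy between the separate, relaxed molecules of the two sides at ωB97M-V/def2-TZVP//B3LYP-D3(BJ)/def2-SVP in the gas phase.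

How far does each level stand from the geometry's own, and in which direction? Take them in the same order. Going from B3LYP-D3(BJ)/def2-SVP to B3LYP/6-31G(d)//B3LYP-D3(BJ)/def2-SVP, in electronic energy in the gas phase, raises the barrier, counted from the separated molecules, by 8.2 kcal/mol. What does the dispersion term do at the geometry's own level? At B3LYP-D3(BJ)/def2-SVP, in electronic energy, the D3(BJ) dispersion term lowers the barrier, counted from the separated molecules, by 9.0 kcal/mol. Now the next name: going from B3LYP-D3(BJ)/def2-SVP to ωB97X-D/def2-SVP//B3LYP-D3(BJ)/def2-SVP, in electronic energy in the gas phase, raises the barrier, counted from the separated molecules, by 4.6 kcal/mol. With its other basis set, going from B3LYP-D3(BJ)/def2-SVP to ωB97X-D/6-311+G(d,p)//B3LYP-D3(BJ)/def2-SVP, in electronic energy in the gas phase, raises the barrier, counted from the separated molecules, by 7.0 kcal/mol. That leaves one question, and for the remaining level, going from B3LYP-D3(BJ)/def2-SVP to ωB97M-V/def2-TZVP//B3LYP-D3(BJ)/def2-SVP, in electronic energy in the gas phase, raises the barrier, counted from the separated molecules, by 7.4 kcal/mol.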